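Right, the drawing comes before anything else. `Clc1ccccc1[C:7]1=[CH:5][CH2:8][S:2][CH:9]=[CH:4]1>>Clc1ccccc1/[C:7]([CH:5]=[CH2:8])=[CH:4]/[CH:9]=[S:2]` is the step in front of me.

The left-hand molecule has a six-membered ring, and one of the six ring atoms is sulfur. S2 is bonded to C8 and C9. C8 is a methylene carbon, and C5 is its neighbour. C9 carries one hydrogen and is joined to C4. C7 sits between C5 and C4, carries no hydrogen and bears the chlorophenyl group. The chlorine stands on the aryl carbon next to the one bonded to C7. That group stays on C7 in the right-hand structure, two bonds away from C8.

Now the right-hand side. The chain is open, with a methylene end at C8 and sulfur at the other end, on C9. I write down the changes one at a time. S2-C8 breaks. It is the one bond that breaks, and no new bond forms between atoms that were apart. C8-C5 rises to a double bond. C5-C7 drops to a single bond. C7-C4 rises to a double bond. C4-C9 drops to a single bond. S2-C9 rises to a double bond.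

As drawn, from left to right, this step is a six-electron ring opening of a 2H-thiopyran, in which the bond from sulfur to the saturated ring carbon breaks, to an open-chain thiocarbonyl compound with a cis middle double bond.

I fix my terms now, then I walk the path. What follows is electronic energy at B3LYP-D3(BJ)/def2-SVP in the gas phase, with each barrier counted from the minimum at the reactant end of the path, wherever nothing else is named. By bond order is meant the Wiberg bond order in the IAO basis.

S2-C8 is the bond I watch. At 28% of the stretch of the path in which the bonds change, the electronic energy at B3LYP-D3(BJ)/def2-SVP in the gas phase is 16.2 kcal/mol above the minimum at the reactant end of the path, with S2-C8 at 2.22 Å (bond order 0.78).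

At what point along the way has S2-C8 gone through the middle of its change? S2-C8 is half changed at 48% of the stretch of the path in which the bonds change.

Where does the transition state lie? The transition state is reached at 69% of that stretch.

How high is that saddle point? I take the climb as a 23.5 kcal/mol barrier in electronic energy above the minimum at the reactant end of the path at B3LYP-D3(BJ)/def2-SVP in the gas phase. Right beside it I set a 31.5 kcal/mol barrier in electronic energy above the minimum at the reactant end of the path at ωB97M-V/def2-TZVP//B3LYP-D3(BJ)/def2-SVP in the gas phase.

How far has the bond change come at that saddle point? Judged by how far the bond change has come at the transition state, 77% (under 40% early, over 60% late), the transition state is late; the per cent of the stretch says where it lies on the way, which is another measure.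

I note the shape and move on. The path runs in one stage.

I go back to S2-C8 on the far side of the saddle point. At 98% of the stretch of the path in which the bonds change, the electronic energy at B3LYP-D3(BJ)/def2-SVP in the gas phase is 22.8 kcal/mol above the minimum at the reactant end of the path, with S2-C8 at 2.89 Å (bond order 0.14).

For the step as a whole, the calculation gives a 21.5 kcal/mol reaction energy in electronic energy between the minima at the two ends of the path at B3LYP-D3(BJ)/def2-SVP in the gas phase.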